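One bond has to go in `CC(=O)O[C:8]1=[CH:9][C:4](=O)[CH2:6]1>>CC(=O)O[C:8]([CH:9]=[C:4]=O)=[CH2:6]`: C4-C6 breaks, and no bond forms between atoms that were apart in the reactant. The drawing also rewrites the neighbouring bonds: C4-C9 rises to a double bond, C8-C6 rises to a double bond, and C9-C8 drops to a single bond.

As drawn, from left to right, this step is an electrocyclic ring opening of a cyclobutenone to a vinylketene.

The ring of the reactant has four members. C4 carries the ketone oxygen, which stays on it and ends on the central carbon of the ketene unit. The acetoxy group stands on C8, a ring atom bonded to both C9 and C6. C6 is a methylene carbon, bonded in the ring to C4 and C8, and it ends as the methylene end of a terminal double bond.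

The charges are IAO charges and the bond orders are of Wiberg's kind, in the IAO basis, at B3LYP-D3(BJ)/def2-SVP.

How long has C4-C6 become at the saddle point, and how far has it gone in bond order? How do the neighbouring bonds stand at that point? Does charge shift between the two atoms that part?

The breaking bond starts with C4-C6 at 1.57 Å at the reactant end of the path, and the optimised saddle point has C4-C6 at 2.12 Å at the transition state. The calculation assigns this ring bond a C4-C6 bond order of 0.42, and C4-C6 has made 56% of its change in bond order. Around it, the same structure shows a C4-C9 bond order of 1.34, a C8-C6 bond order of 1.31 and a C9-C8 bond order of 1.35. This is a central transition state, and along the path the bonds change in one stage.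

On the charge question, the carbonyl carbon has 0.38 e on C4 at the reactant end of the path and 0.41 e on C4 at the transition state. Its partner, the methylene carbon, has -0.31 e on C6 at the reactant end of the path and -0.41 e on C6 at the transition state.

How high is the climb to this saddle point, and where does the step end?

Here the level is ωB97M-V/def2-TZVP//B3LYP-D3(BJ)/def2-SVP in the gas phase, energies are told in electronic energy and a barrier is measured from the reactant at its lowest located minimum, save where something else is named. Level after level on the same structures (the saddle point and the minima on both sides, from B3LYP-D3(BJ)/def2-SVP), the barrier in electronic energy above the reactant at its lowest located minimum in the gas phase reads 23.3 kcal/mol at B3LYP-D3(BJ)/def2-SVP, 26.0 kcal/mol at M06-2X/def2-TZVP, 27.7 kcal/mol at ωB97X-D/6-311+G(d,p), 28.5 kcal/mol at ωB97X-D/def2-SVP and 26.3 kcal/mol at ωB97M-V/def2-TZVP.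

What does a continuum medium do to the climb? The barrier, counted from the reactant at its lowest located minimum, rises by 2.2 kcal/mol on the way from the gas phase into the SMD (solvation model based on density) continuum model of toluene, at B3LYP-D3(BJ)/def2-SVP, in electronic energy. For the other medium, the barrier, counted from the reactant at its lowest located minimum, rises by 3.0 kcal/mol on the way from the gas phase into the SMD (solvation model based on density) continuum model of acetonitrile, at B3LYP-D3(BJ)/def2-SVP, in electronic energy.

At the far side of the saddle point, the vinylketene stands at the end of the path, and the calculation closes the step with a reaction energy of 2.0 kcal/mol between the reactant and the product, each at its lowest located minimum, in electronic energy at ωB97M-V/def2-TZVP//B3LYP-D3(BJ)/def2-SVP in the gas phase.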